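In `C[C@:1]1(c2ccc(Br)cc2)[CH:4]=[CH:9][CH2:3]1>>C/[C:1](c1ccc(Br)cc1)=[CH:4]/[CH:9]=[CH2:3]`, the ring carbon C1 bears a methyl group and a para-bromophenyl group, its ring neighbour C3 is a methylene carbon, and its other ring neighbour C4 bears one hydrogen, as does C9. The step drawn here, read from left to right, is an electrocyclic ring opening of a cyclobutene.

The ring of the reactant has four members. Its atoms run from C1 to C4, on to C9, on to C3 and back to C1. C4 and C9 share the one double bond of this ring, and the other three ring bonds are drawn single. C1 is the one stereocentre of the reactant, and its four different substituents are the methyl group, the bromophenyl group, C4 and C3. The bromophenyl group is joined to C1 through a single bond, and its bromine atom stands para to that bond, on a ring that lies outside the reacting chain. Reactant and product are isomers, with one molecule on each side of the arrow.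

One bond breaks in the step: C1-C3, the single bond between the substituted carbon and the methylene carbon. The four-membered ring opens there, and the product is an open-chain diene: C1-C4 rises to a double bond, C4-C9 drops to a single bond, and C9-C3 rises to a double bond. C1 keeps its methyl and bromophenyl groups as an alkene carbon, and C3 is now a terminal methylene group. Across C1-C4, as drawn, the methyl group stands trans to C9 and the bromophenyl group stands cis to it.

On geometries from B3LYP-D3(BJ)/def2-SVP throughout: electronic energies in the gas phase, with barriers from the reactant at its lowest located minimum. Between M06-2X/def2-TZVP and ωB97M-V/def2-TZVP this step's barrier moves by +0.8 kcal/mol: from 36.8 kcal/mol to 37.6 kcal/mol. Its class, 208 steps computed alike, has a median of +0.3 kcal/mol for that change, with eight of ten from 0.0 kcal/mol to +0.9 kcal/mol: this step lies inside that span. Between M06-2X/def2-TZVP and ωB97M-V/def2-TZVP the class's median move is small, +0.3 kcal/mol: on a next step of this class computed alike it is the allowance that counts: 0.6 kcal/mol around the barrier at M06-2X/def2-TZVP with the median added, as in eight of ten or more of these steps. For this step the sum is 37.1 kcal/mol and the barrier at ωB97M-V/def2-TZVP 37.6 kcal/mol: 0.5 kcal/mol apart, within the allowance.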